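`O=[S@:5]1[CH2:8][C:9](F)=[CH:2][CH2:4][O:7]1>>O=[S:5]=[O:7].F[C:9](=[CH2:8])[CH:2]=[CH2:4]`

`O=[S@@:5]1[CH2:8][CH:9]=[CH:2][CH2:4][O:7]1>>O=[S:5]=[O:7].[CH2:8]=[CH:9][CH:2]=[CH2:4]`

The two reactions drawn here belong to one class: read from left to right, each is a retro-hetero-Diels-Alder loss of sulfur dioxide from a sultine to a diene.

The single change between the two structures is the group on C9: the fluoro member carries a fluorine atom there, the hydrogen member a hydrogen atom. Each reactant is a six-membered ring of S5, C8, C9, C2, C4 and O7, and S5 also bears a doubly bonded oxygen atom outside the ring. In both members C8-S5 and C4-O7 break. C9-C2 drops to a single bond, while C8-C9, C2-C4 and O7-S5 each rise to a double bond. C9 is an end of neither breaking bond; it stands next to C8, the carbon that loses its bond to sulfur. Both members release sulfur dioxide, which holds S5 and O7. The remaining chain of C8, C9, C2 and C4 is a diene: butadiene from the hydrogen member, and its analogue with fluorine on C9 from the fluoro member.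

The zero of both barriers is the reactant at its lowest located minimum; no lower barrier is named where the two lie within 1.0 kcal/mol; each structure is optimised at B3LYP-D3(BJ)/def2-SVP, and the harmonic frequencies are computed on it at the same level; the level B3LYP-D3(BJ)/def2-SVP and the gas phase apply to every barrier here; for the free energies every molecule counts as an ideal gas at 1 atm and 298.15 K.

In electronic energy one finds a barrier of 19.4 kcal/mol for the fluoro member and of 21.2 kcal/mol for the hydrogen member: the two lie 1.8 kcal/mol apart, and the fluoro member has the lower barrier.

In free energy the barrier is 17.3 kcal/mol for the fluoro member and 19.2 kcal/mol for the hydrogen member, a gap of 1.9 kcal/mol with the fluoro member as the lower.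

The fluoro member's barrier moves by -2.1 kcal/mol from electronic energy to free energy, the hydrogen member's by -2.0 kcal/mol; taken as the hydrogen member's barrier less the fluoro member's, the gap is +1.8 kcal/mol in electronic energy and +1.9 kcal/mol in free energy, a move of 0.1 kcal/mol.

Among 289 counted pairs that 249 reactions of the class form, the same change of the kind of energy moves a barrier by 1.9 kcal/mol in the median and a pair's gap by 0.3 kcal/mol, sizes without sign; eight of ten gaps move by 0.6 kcal/mol or less; where the gap is called in electronic energy, in 148 pairs, the order holds in free energy in 138, turns in none and is too close to call in 10; this pair is one of those counted.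

Turning to a further pair of the class, carry the gap over from electronic energy to free energy unchanged and allow 0.6 kcal/mol, which covers eight cases of ten; against a gap's 0.3 kcal/mol, a barrier's own median move is 1.9 kcal/mol: twice as much or more; what is counted is what the change of the kind of energy does to a pair's gap, not the error of the harmonic treatment.

Worked on this pair: a move of 0.1 kcal/mol, within the allowance of 0.6 kcal/mol; and the order stands: the lower barrier is the fluoro member's in electronic energy and in free energy.

How often such an estimate holds was counted on some computed cases of the class; for further cases it may hold less often.

Each member's transition state is the exo one; the endo paths are not compared here.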